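The forecaster in this case saw the two structures, the bonds that change, the level and the medium; it saw no number of the calculation. The step as drawn is `CC(=O)[CH:6]=[N+:2]=[N-:7].CO[C:5]#[C:3]C>>CO[C:5]1=[C:3](C)[N:7]=[N:2][C@@H:6]1C(C)=O`. As drawn, from left to right, this step is a 1,3-dipolar cycloaddition of a diazo compound to an alkyne. Partner A is `CC(=O)[CH:6]=[N+:2]=[N-:7]`, which bears N2, C6 and N7, and partner B is `C[C:3]#[C:5]OC`, which bears C3 and C5.

In partner A, C6 bears the acetyl group and one hydrogen, and N7 is the terminal nitrogen of the diazo unit. In partner B, C5 bears the methoxy group and C3 bears the methyl group. Two bonds form, C6-C5 and N7-C3, so a ring of five atoms closes that holds C6, C5, C3, N7 and N2. As drawn, C5-C3 goes from triple to double, C6-N2 goes from double to single, and N2 ends up between C6 and N7 with a double bond to N7.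

From these structures the forecaster reasoned that the acetyl group would withdraw electron density from the diazo unit and lower its empty orbital. The methoxy group should likewise push electron density into the alkyne and raise its filled orbital. The forecaster concluded that the alkyne would donate into the dipole. An alkyne would still have to bend out of its linear geometry, and that cost should be offset by a good deal through the substitution on both partners. The same polarity should make the saddle point asynchronous, with N7-C3 noticeably shorter than C6-C5. Both new bonds should remain long relative to their final values, and the ring should be only partly closed. The forecaster judged that the transition state would be central.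

In the calculation the path has a single stage, and the saddle point carries a single imaginary frequency of 467i cm-1. C6-C5 makes up 59% of the stretching of the two forming bonds in the imaginary mode, and N7-C3 makes up 41% of the stretching of the two forming bonds in the imaginary mode. At the transition state the non-reacting carbonyl group on C6 is s-cis: its oxygen stands on the same side of its bond to C6 as the double bond C6-N2.

The optimised structure has C6-C5 at 2.21 Å at the transition state, set against C6-C5 at 1.50 Å at the product end of the path. The blind forecast of 2.45 Å for C6-C5 at the transition state proved 0.24 Å too long. The other forming bond appears with N7-C3 at 2.31 Å, set against N7-C3 at 1.43 Å at the product end of the path. The blind forecast of 2.25 Å for N7-C3 at the transition state proved 0.06 Å too short, which counts as a hit. The forecast that N7-C3 would be noticeably shorter than C6-C5 does not hold: N7-C3 is the longer bond.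

The bond orders are of Wiberg's kind, in the IAO basis and the charges are IAO charges, at B3LYP-D3(BJ)/def2-SVP. The bond order of C6-C5 at the transition state, 0.30, and that of N7-C3, 0.25, are about the same. Of the bonds already present in the partners, the saddle point has a bond order of 1.25 for C6-N2 at the transition state, a bond order of 2.39 for C5-C3 and a bond order of 2.34 for N2-N7. C6-C5 has covered 31% of the way to its product bond order, and N7-C3 has covered 23% of the way to its product bond order. The two forming bonds have made 27% of their change in bond order on average. The blind forecast that the transition state would be central does not hold: the saddle point is early.

Turning to the frontier orbitals of the two partners, the gap from the HOMO of partner B to the LUMO of partner A at B3LYP-D3(BJ)/def2-SVP, 4.2 eV, is smaller than the gap from the HOMO of partner A to the LUMO of partner B at B3LYP-D3(BJ)/def2-SVP, 8.3 eV. The charge on each partner is the next quantity. Partner A has given up 0.08 e of charge at the transition state, and partner B has taken up 0.08 e of charge at the transition state. The forecast that the alkyne would donate into the dipole fits the orbital gaps, but does not hold for the net flow of charge.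

The energies remain. What follows is electronic energy at ωB97M-V/def2-TZVP on geometries from B3LYP-D3(BJ)/def2-SVP in the gas phase, with each barrier counted from the complex of the two partners, wherever nothing else is named. The energy of the whole step comes out as a reaction energy of -46.8 kcal/mol between the minima at the two ends of the path, in electronic energy at ωB97M-V/def2-TZVP//B3LYP-D3(BJ)/def2-SVP in the gas phase. When the saddle point is split into its two partners, the 20.1 kcal/mol of electronic energy to distort partner A, the 12.9 kcal/mol of electronic energy to distort partner B and the electronic interaction energy of -17.1 kcal/mol between them add up to the barrier of 15.9 kcal/mol in electronic energy above the separated molecules at B3LYP-D3(BJ)/def2-SVP in the gas phase. For the step itself the calculation arrives at a 25.0 kcal/mol barrier above the complex of the two partners, in electronic energy at ωB97M-V/def2-TZVP//B3LYP-D3(BJ)/def2-SVP in the gas phase. The blind forecast of 15.0 kcal/mol for the barrier in electronic energy above the complex of the two partners at ωB97M-V/def2-TZVP//B3LYP-D3(BJ)/def2-SVP in the gas phase proved 10.0 kcal/mol too low.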